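The phenyl member: `CO[C:6]([O:8][CH2:2][C:5](c1ccccc1)=[CH2:3])=[S:4]>>CO[C:6](=[O:8])[S:4][CH2:3][C:5](c1ccccc1)=[CH2:2]`

The ethoxycarbonyl member: `CCOC(=O)[C:5](=[CH2:3])[CH2:2][O:8][C:6](OC)=[S:4]>>CCOC(=O)[C:5]([CH2:3][S:4][C:6](OC)=[O:8])=[CH2:2]`

The two reactions drawn here belong to one class: read from left to right, each is a [3,3] rearrangement of an O-allylic thiono compound to the S-allylic thiolo compound, drawn as one step.

The single change between the two structures is the group on C5: the phenyl member carries a phenyl ring there, and the ethoxycarbonyl member carries an ethyl ester group. The rest of the two starting molecules is drawn alike. In each, the central carbon C6 bears a methoxy group, a double bond to the sulfur S4 and a single bond to the oxygen O8. From O8 the chain runs through the methylene carbon C2 to C5, and C5 is double-bonded to the terminal methylene carbon C3. In both reactions the new bond S4-C3 forms and O8-C2 breaks. C6-O8 rises to a double bond and S4-C6 drops to a single bond. C2-C5 rises to a double bond and C5-C3 drops to a single bond. C5 is neither end of the bond that forms nor of the bond that breaks. It is bonded to C2 and to C3, and the changed group stands next to both of those carbons. Each product is an isomer of its starting molecule: the methoxy-bearing carbonyl carbon is joined through sulfur to C3, and C2 is now the terminal methylene.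

Which barrier is the lower is said only for gaps over 1.0 kcal/mol; the barriers are given in electronic energy, in the gas phase; the two barriers have the same kind of zero: the reactant at its lowest located minimum; each structure is the one optimised at B3LYP-D3(BJ)/def2-SVP, whatever the level of its energy.

For the phenyl member the barrier at B3LYP-D3(BJ)/def2-SVP is 23.7 kcal/mol, for the ethoxycarbonyl member it is 21.6 kcal/mol: the two lie 2.1 kcal/mol apart, and the ethoxycarbonyl member has the lower barrier.

The phenyl member's barrier stands at 22.8 kcal/mol and the ethoxycarbonyl member's at 21.4 kcal/mol at B3LYP-D3(BJ)/def2-TZVP, a gap of 1.4 kcal/mol with the ethoxycarbonyl member as the lower.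

The barriers move by -0.9 kcal/mol for the phenyl member and by -0.2 kcal/mol for the ethoxycarbonyl member between B3LYP-D3(BJ)/def2-SVP and B3LYP-D3(BJ)/def2-TZVP: the gap (the ethoxycarbonyl member's barrier less the phenyl member's) goes from -2.1 kcal/mol to -1.4 kcal/mol and so moves by 0.7 kcal/mol.

Across 143 counted pairs of 121 reactions in this class, a barrier's move has a median size of 1.4 kcal/mol, a gap's move one of 0.3 kcal/mol, and eight of ten gaps move by no more than 0.8 kcal/mol; among the 79 pairs with a called gap at B3LYP-D3(BJ)/def2-SVP the order is the same at B3LYP-D3(BJ)/def2-TZVP for 63, the other way round for none and too close to call for 16; this pair is one of those counted.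

As for a further pair of this class, take the gap at B3LYP-D3(BJ)/def2-SVP as the estimate of the gap at B3LYP-D3(BJ)/def2-TZVP, usually to within 0.8 kcal/mol; against a gap's 0.3 kcal/mol, a barrier's own median move is 1.4 kcal/mol: twice as much or more; how true either level is lies outside these numbers.

For this pair the gap's move is 0.7 kcal/mol: within the 0.8 kcal/mol that covers eight cases of ten; and the order stands: the lower barrier is the ethoxycarbonyl member's at B3LYP-D3(BJ)/def2-SVP and at B3LYP-D3(BJ)/def2-TZVP.

How often such an estimate holds was counted on some computed cases of the class; for further cases it may hold less often.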